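`FC(F)(F)[C:2]([CH:5]=[C:4]=[O:9])=[O:8].C[C:10](CC(F)(F)F)=[O:3]>>C[C@:10]1(CC(F)(F)F)[O:8][C:2](C(F)(F)F)=[CH:5][C:4](=[O:9])[O:3]1`

`CC(C)O[C:2](=[O:8])[CH:5]=[C:4]=[O:9].C[C:10](CC(F)(F)F)=[O:3]>>CC(C)O[C:2]1=[CH:5][C:4](=[O:9])[O:3][C@@:10](C)(CC(F)(F)F)[O:8]1`

The pair shown is made of two reactions of a single class: from left to right as drawn, a [4+2] cycloaddition of an alpha-oxoketene with a carbonyl compound to a 1,3-dioxin-4-one each time.

The trifluoromethyl member and the isopropoxy member start from the same ketone, whose carbonyl carbon C10 carries a methyl group and a trifluoroethyl group and whose carbonyl oxygen is O3. The second molecule on the left-hand side of each reaction is an alpha-oxoketene: the ketene unit of C5, C4 and O9 is joined through C5 to C2, a carbonyl carbon bearing O8. The right-hand side of each reaction is one molecule with a six-membered ring. That ring runs from C10 through O8, C2, C5, C4 and O3 back to C10, with O9 on C4 outside it. The new bonds are the same in both reactions: O8-C10 forms, and C4-O3 forms. Of the double bonds on the left-hand side, O8-C2 drops to a single bond, C5-C4 drops to a single bond, and C10-O3 drops to a single bond. C2-C5 rises to a double bond. The one group that is changed stands on C2: a trifluoromethyl group, attached through its carbon, in the trifluoromethyl member, and an isopropoxy group, attached through its oxygen, in the isopropoxy member. It therefore sits directly on an atom whose bonds change. On the left-hand side, C2 carries it beside the carbonyl oxygen O8; on the right-hand side, C2 carries it as a ring atom between O8 and C5.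

For both members the reaction energy is taken between the separate, relaxed molecules of the two sides, right-hand side less left-hand side; reaction energies are ranked with their signs, the more negative being the lower, and not ranked at 1.0 kcal/mol or less apart; the same structures, those optimised in the gas phase, are used in both media; the reaction energies compared are electronic ones, from the single level B3LYP-D3(BJ)/def2-SVP.

In the gas phase, -29.2 kcal/mol is computed as the reaction energy of the trifluoromethyl member, -18.9 kcal/mol as that of the isopropoxy member; the difference comes to 10.3 kcal/mol, and the lower value belongs to the trifluoromethyl member.

The reaction energies in a conductor-like polarizable continuum model of toluene are -28.2 kcal/mol (the trifluoromethyl member) and -18.4 kcal/mol (the isopropoxy member); the trifluoromethyl member's reaction energy is the lower of the two, by 9.8 kcal/mol.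

The difference, the isopropoxy member's reaction energy less the trifluoromethyl member's, is what a formal exchange would cost or give: the isopropoxy member's reaction forwards together with the trifluoromethyl member's backwards.

The shifts from the gas phase to the conductor-like model of toluene are +1.0 kcal/mol (the trifluoromethyl member) and +0.5 kcal/mol (the isopropoxy member): the difference goes from +10.3 kcal/mol to +9.8 kcal/mol, a change of 0.5 kcal/mol.

For 824 pairs from 468 reactions of the class, one reaction energy shifts by 0.9 kcal/mol and a pair's difference by 0.3 kcal/mol (median sizes); in eight pairs out of ten the difference changes by 0.6 kcal/mol at most; of 551 pairs with a lower member in the gas phase, that member is still the lower in the conductor-like model of toluene in 524, the other one in none, and the call is too close in 27; this pair is part of that count.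

On a further pair from this class, carry the difference in the gas phase over unchanged; eight times out of ten the difference in the conductor-like model of toluene lies within 0.6 kcal/mol of that; the lower member stays the lower in 524 of 551 pairs that can be ranked; single reaction energies are shifted at least twice as much, 0.9 kcal/mol against 0.3 kcal/mol in the median; what is measured is the change of medium, not the error of the continuum model.

The rule, applied to this pair, misses by 0.5 kcal/mol, within the 0.6 kcal/mol allowed; and the trifluoromethyl member keeps the lower reaction energy from the gas phase to the conductor-like model of toluene.

How often such an estimate holds was counted on some computed cases of the class; for further cases it may hold less often.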